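Can you walk me through `C=CC[N+:4](=[CH2:1])[O-:9].O=C1OC[CH:5]=[CH:6]1>>C=CC[N:4]1[CH2:1][C@H:5]2COC(=O)[C@H:6]2[O:9]1` and tell me how high its barrier is?

Start with the bonds. Two new bonds have to be made, C1-C5 and O9-C6, and no bond has to be broken outright. C1-N4 drops to a single bond, and C5-C6 drops to a single bond.

Now see where those atoms sit. In the nitrone `C=CC[N+:4](=[CH2:1])[O-:9]`, the nitrogen N4 carries three groups: an allyl group, the methylene carbon C1 through a double bond, and the oxygen O9. N4 bears a formal positive charge and O9 a formal negative one. The chain C1, N4, O9 is the part of this molecule that reacts, and its two ends are C1 and O9. In the lactone `O=C1[CH:6]=[CH:5]CO1`, the ring holds five atoms: the carbonyl carbon, the ring oxygen, a methylene carbon, C5 and C6. C5 and C6 are the two carbons of the ring's double bond. C6 stands next to the carbonyl carbon, and C5 stands next to the ring methylene.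

Read the pairing with care: C1 bonds to C5, and O9 bonds to C6. The allyl double bond is drawn unchanged on both sides. The result is `C=CC[N:4]1[CH2:1][C@H:5]2COC(=O)[C@H:6]2[O:9]1`, where a new ring of five atoms, N4, C1, C5, C6 and O9, shares C5-C6 with the lactone ring. In this product N4 and O9 bear no formal charge, and C5 and C6 are stereocentres.

At the transition state the reacting atoms form a ring of five atoms, and the shape is exo. So how high is the climb to this saddle point?

Energies are electronic, at B3LYP-D3(BJ)/def2-SVP; the barrier is counted from the complex of the two partners; each number in a solvent rests on single points at the gas-phase geometries and is set against the gas phase; 0.5 kcal/mol or less counts as about the same. The calculation gives this step a barrier of 12.0 kcal/mol in the gas phase. The conductor-like model raises the barrier by 0.8 kcal/mol in acetonitrile and raises it by 0.4 kcal/mol in toluene: the second counts as about the same as in the gas phase. SMD raises the barrier by 0.4 kcal/mol in acetonitrile and raises it by 0.3 kcal/mol in toluene: both count as about the same as in the gas phase. The conductor-like model and SMD lie within 0.5 kcal/mol of each other in the barrier, for each solvent. By charge is meant the IAO charge. The labelled atoms are C1, the methylene carbon on nitrogen; N4, that nitrogen; O9, its oxygen; and C5 and C6, the two carbons of the lactone's double bond: C1-C5 and O9-C6 form, C1-N4 drops to a single bond, and C5-C6 drops to a single bond. The labelled atoms bear 0.28 e less charge, whatever its sign, at the transition state than at the reactant end of the path. Of every 100 steps computed alike whose labelled atoms bear over 0.10 e less charge, signs aside, at the transition state, acetonitrile in the conductor-like model lowers the barrier in 31, leaves it about the same in 35 and raises it in 34: this step is one of the 34 with the higher barrier; in SMD acetonitrile leaves this step's barrier about the same.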